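`CC(C)(C)O[C@H:8]1[CH:5]=[CH:9][CH2:1]1>>CC(C)(C)O/[CH:8]=[CH:5]/[CH:9]=[CH2:1]`

`Clc1ccccc1[C@H:8]1[CH:5]=[CH:9][CH2:1]1>>Clc1ccccc1/[CH:8]=[CH:5]/[CH:9]=[CH2:1]`

Taken from left to right as drawn, each of the two reactions is an electrocyclic ring opening of a cyclobutene.

The single change between the two structures is the group on C8. The tert-butoxy member carries a tert-butoxy group there, bound through its oxygen; the 2-chlorophenyl member carries a 2-chlorophenyl group, bound through a ring carbon whose neighbour in the benzene ring bears the chlorine. On the left-hand side of each reaction stands a four-membered carbon ring of C8, C5, C9 and C1, with its double bond between C5 and C9 and with C1 as its methylene. On the right-hand side stands an open chain of the four carbons in the sequence C8, C5, C9, C1, a diene with C1 as its methylene end. The bond changes are the same in both reactions. C8-C1 breaks, so the ring is gone. C8-C5 rises to a double bond. C9-C1 rises to a double bond. C5-C9 drops to a single bond. On both sides the changed group sits directly on C8, an atom whose bonds change.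

For both members the reaction energy is taken between the reactant and the product, each at its lowest located minimum, right-hand side less left-hand side; which member has the lower, that is the more negative, reaction energy is said only for differences above 1.0 kcal/mol; what is compared throughout is the electronic reaction energy at B3LYP-D3(BJ)/def2-SVP; structures are not part of the comparison: reactants and products are the gas-phase ones in both media.

In the gas phase the reaction energy of the tert-butoxy member is -17.0 kcal/mol and that of the 2-chlorophenyl member -15.8 kcal/mol; the two differ by 1.2 kcal/mol, with the tert-butoxy member the lower.

In a conductor-like polarizable continuum model of toluene the tert-butoxy member shows a reaction energy of -17.7 kcal/mol, the 2-chlorophenyl member one of -16.2 kcal/mol; the two differ by 1.5 kcal/mol, with the tert-butoxy member the lower.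

The difference, the 2-chlorophenyl member's reaction energy less the tert-butoxy member's, is itself a reaction energy: that of a formal exchange, the 2-chlorophenyl member's reaction run forwards and the tert-butoxy member's run backwards.

As the medium changes, the tert-butoxy member's reaction energy shifts by -0.7 kcal/mol, the 2-chlorophenyl member's by -0.4 kcal/mol; the difference reads +1.2 kcal/mol in the gas phase and +1.5 kcal/mol in the conductor-like model of toluene and so changes by 0.3 kcal/mol.

Within the class (177 counted pairs from 120 reactions), the median shift of a reaction energy is 0.4 kcal/mol in size, the median change of a difference 0.2 kcal/mol; eight in ten differences change by 0.4 kcal/mol or less; a lower member can be named in the gas phase in 114 pairs: in the conductor-like model of toluene the same member is lower in 108, the other in none, and the call is too close in 6; this pair is one of the pairs counted for the class.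

If a further pair from the class is to be judged, estimate the difference in the conductor-like model of toluene by the one in the gas phase; eight times out of ten the two lie within 0.4 kcal/mol; in 108 of the 114 ranked pairs the lower member stays the same; a difference changes by 0.2 kcal/mol in the median, a reaction energy on its own shifts by 0.4 kcal/mol: at least twice as much; whether the continuum model is right in itself, these counts do not say.

Held against that rule, this pair's difference changes by 0.3 kcal/mol, within the rule's 0.4 kcal/mol; the tert-butoxy member stays the lower member, in the gas phase and in the conductor-like model of toluene.

How often such an estimate holds was counted on some computed cases of the class; for further cases it may hold less often.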